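`CC(=O)/[CH:1]=[N+:7](/C)[O-:9].C/[CH:6]=[CH:4]/CO`

Start with the bonds at stake, C1-C4 and O9-C6, in the step as drawn: `CC(=O)/[CH:1]=[N+:7](/C)[O-:9].C/[CH:6]=[CH:4]/CO>>CC(=O)[C@H:1]1[N:7](C)[O:9][C@@H:6](C)[C@@H:4]1CO`. What has to be known before any energy is what the drawing itself settles. C1 carries the acetyl group and stands doubly bonded to N7, which bears the positive formal charge, a methyl group and O9 with its negative formal charge. On the other partner, C6 carries a methyl group and C4 carries the hydroxymethyl group. Both new bonds appear in the product, where C1, N7, O9, C6 and C4 make up a ring of five atoms. No bond breaks outright: C1-N7 drops to a single bond, and C4-C6 drops to a single bond. As drawn, from left to right, this step is a 1,3-dipolar cycloaddition of a nitrone to an alkene. The transition state taken up here is exo, with the carbonyl of the acetyl group s-trans to the reacting C1-N7 double bond.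

What remains open cannot be read off the drawing. How high is the barrier of this saddle point? Counted from what, and in which kind of energy? Does the figure stay put when the method changes on the same geometries, or when the surroundings change?

A figure needs its terms fixed: here the level is ωB97M-V/def2-TZVP//B3LYP-D3(BJ)/def2-SVP in the gas phase, energies are told in electronic energy and a barrier is measured from the separated molecules, save where something else is named. On those terms the calculation assigns this saddle point a barrier that comes to 11.9 kcal/mol in electronic energy above the separated molecules at ωB97M-V/def2-TZVP//B3LYP-D3(BJ)/def2-SVP in the gas phase.

So much for one number. What becomes of it when the geometries stay and the method of the energy changes? With the saddle point and the minima on both sides kept as optimised at B3LYP-D3(BJ)/def2-SVP, the barrier in electronic energy above the separated molecules in the gas phase comes to 6.6 kcal/mol at B3LYP-D3(BJ)/def2-SVP, 17.3 kcal/mol at B3LYP/6-31G(d), 6.5 kcal/mol at B3LYP-D3(BJ)/6-31G(d) and 11.9 kcal/mol at ωB97M-V/def2-TZVP. Two of these deserve a direct comparison with the level that made the geometries. In electronic energy in the gas phase, the change from B3LYP-D3(BJ)/def2-SVP to B3LYP/6-31G(d)//B3LYP-D3(BJ)/def2-SVP raises the barrier, counted from the separated molecules, by 10.7 kcal/mol. In electronic energy in the gas phase, the change from B3LYP-D3(BJ)/def2-SVP to B3LYP-D3(BJ)/6-31G(d)//B3LYP-D3(BJ)/def2-SVP moves the barrier, counted from the separated molecules, by 0.1 kcal/mol: the two values count as about the same.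

A last question concerns the surroundings: what does a continuum around the molecules do to the barrier? One solvent comes in two models. At B3LYP-D3(BJ)/def2-SVP, in electronic energy, a conductor-like polarizable continuum model of acetonitrile in place of the gas phase raises the barrier, counted from the separated molecules, by 4.3 kcal/mol. The second model gives its own answer: at B3LYP-D3(BJ)/def2-SVP, in electronic energy, the SMD (solvation model based on density) continuum model of acetonitrile in place of the gas phase raises the barrier, counted from the separated molecules, by 4.6 kcal/mol. The other solvent also comes in two models. At B3LYP-D3(BJ)/def2-SVP, in electronic energy, a conductor-like polarizable continuum model of toluene in place of the gas phase raises the barrier, counted from the separated molecules, by 2.4 kcal/mol. Its second model answers in turn: at B3LYP-D3(BJ)/def2-SVP, in electronic energy, the SMD (solvation model based on density) continuum model of toluene in place of the gas phase raises the barrier, counted from the separated molecules, by 3.2 kcal/mol.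

One question is left: where does the step lead? The step has a -18.0 kcal/mol reaction energy in electronic energy between the minima at the two ends of the path at B3LYP-D3(BJ)/def2-SVP in the gas phase. The same path has a -28.1 kcal/mol reaction energy in electronic energy between the minima at the two ends of the path at ωB97M-V/def2-TZVP//B3LYP-D3(BJ)/def2-SVP in the gas phase.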